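`[CH:4]#[N+:9][S-:1].CC(=O)O[CH:2]=[C:8](C)C>>CC(=O)O[C@H:2]1[S:1][N:9]=[CH:4][C:8]1(C)C`

`N#CC[C:4]#[N+:9][S-:1].CC(=O)O[CH:2]=[C:8](C)C>>CC(=O)O[C@@H:2]1[S:1][N:9]=[C:4](CC#N)[C:8]1(C)C`

Read from left to right, both reactions drawn here are of one class: each is a 1,3-dipolar cycloaddition of a nitrile sulfide to an alkene.

One group separates the two structures: C4 of the nitrile sulfide bears a hydrogen atom in the hydrogen member and a cyanomethyl group, a methylene carrying a cyano group, in the cyanomethyl member. In both members the nitrile sulfide is a chain of C4, N9 and S1, with C4 triple-bonded to N9, a formal positive charge on N9 and a formal negative charge on S1. The alkene partner is identical in the two reactions: C2 bears one hydrogen and the oxygen of an acetate ester group, C8 bears two methyl groups, and C8-C2 is a double bond. Two bonds form in each reaction: C4-C8 joins the nitrile sulfide's carbon to the dimethyl-bearing alkene carbon, and S1-C2 joins its sulfur to the carbon bearing the ester oxygen. C8-C2 drops to a single bond, and C4-N9, triple in the reactant, is a double bond in the product. The varied group therefore stands directly on an atom that gains a bond. Each product is a five-membered ring of sulfur, nitrogen and three carbons. Around that ring, S1 is bonded to N9, N9 to C4, C4 to C8, C8 to C2, and C2 back to S1.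

The geometries come from B3LYP-D3(BJ)/def2-SVP for both levels; the numbers compared are electronic energies in the gas phase; both members' barriers are counted from the separated molecules; two barriers that lie 1.0 kcal/mol or less apart count as too close to call.

For the hydrogen member the barrier at B3LYP/def2-SVP is 14.5 kcal/mol, for the cyanomethyl member it is 15.3 kcal/mol; the gap, 0.8 kcal/mol, is too close to call.

The hydrogen member's barrier stands at 6.0 kcal/mol and the cyanomethyl member's at 3.9 kcal/mol at B3LYP-D3(BJ)/def2-SVP; the gap is 2.1 kcal/mol, and the lower barrier is the cyanomethyl member's.

From B3LYP/def2-SVP to B3LYP-D3(BJ)/def2-SVP the hydrogen member's barrier moves by -8.5 kcal/mol and the cyanomethyl member's by -11.4 kcal/mol; the gap between the two, counted as the cyanomethyl member's barrier less the hydrogen member's, changes from +0.8 kcal/mol to -2.1 kcal/mol, by 2.9 kcal/mol.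

Taking the counted pairs of the class together, 522 pairs of 364 reactions, by size, the median move is 9.3 kcal/mol for a barrier and 0.6 kcal/mol for a gap, and eight gaps of ten move by 1.8 kcal/mol or less; where the gap is called at B3LYP/def2-SVP, in 317 pairs, the order holds at B3LYP-D3(BJ)/def2-SVP in 227, turns in 8 and is too close to call in 82; this pair is one of those counted.

When a further pair of the class is taken up, take the gap at B3LYP/def2-SVP as the estimate of the gap at B3LYP-D3(BJ)/def2-SVP, usually to within 1.8 kcal/mol; the barriers themselves move at least twice as far: 9.3 kcal/mol in the median against 0.6 kcal/mol; what is counted is what the change of level does to a pair's gap, not the error of either level.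

Worked on this pair: a move of 2.9 kcal/mol, beyond the allowance of 1.8 kcal/mol; too close to call at B3LYP/def2-SVP, the pair's order is called at B3LYP-D3(BJ)/def2-SVP: the cyanomethyl member has the lower barrier.

How often such an estimate holds was counted on some computed cases of the class; for further cases it may hold less often.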